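`CCC[C:5]1=[CH:2][S:6][C:9](C)(C)[CH:4]=[CH:8]1`

A: Two methyl groups sit on C9, the saturated ring carbon bonded to S6, and a propyl group sits on C5, next to C2, the other ring neighbour of S6.

B: And the remaining ring carbons?

A: C2, C4 and C8 each carry one hydrogen. The step as drawn is `CCC[C:5]1=[CH:2][S:6][C:9](C)(C)[CH:4]=[CH:8]1>>CCC/[C:5]([CH:2]=[S:6])=[CH:8]/[CH:4]=[C:9](C)C`.

B: What is it, then?

A: The step drawn here, read from left to right, is a six-electron ring opening of a 2H-thiopyran, in which the bond from sulfur to the saturated ring carbon breaks, to an open-chain thiocarbonyl compound with a cis middle double bond.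

B: What else changes in the drawing?

A: S6-C2 rises to a double bond, and C5-C2 drops to a single bond. C8-C5 rises to a double bond, C4-C8 drops to a single bond, and C9-C4 rises to a double bond.

B: Where do the structures come from?

A: The saddle point and the minima on both sides were optimised at B3LYP-D3(BJ)/def2-SVP. Every other level here is a single point on those structures.

B: Then the questions are these. How high is the barrier for breaking S6-C9? What is the reaction energy? How far does each number differ from level to level?

A: Energies are given in electronic energy at B3LYP-D3(BJ)/def2-SVP in the gas phase, unless something else is named, and a barrier is counted from the reactant at its lowest located minimum. The calculation gives a barrier above the reactant at its lowest located minimum, in electronic energy at B3LYP-D3(BJ)/def2-SVP in the gas phase that comes to 25.0 kcal/mol. Beside it stands a 10.9 kcal/mol reaction energy between the reactant and the product, each at its lowest located minimum, in electronic energy at B3LYP-D3(BJ)/def2-SVP in the gas phase.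

B: What comes out at B3LYP-D3(BJ)/6-31G(d)?

A: That single point yields a barrier above the reactant at its lowest located minimum, in electronic energy at B3LYP-D3(BJ)/6-31G(d)//B3LYP-D3(BJ)/def2-SVP in the gas phase that comes to 24.2 kcal/mol. It also carries a 9.7 kcal/mol reaction energy between the reactant and the product, each at its lowest located minimum, in electronic energy at B3LYP-D3(BJ)/6-31G(d)//B3LYP-D3(BJ)/def2-SVP in the gas phase. Set against B3LYP-D3(BJ)/def2-SVP, B3LYP-D3(BJ)/6-31G(d)//B3LYP-D3(BJ)/def2-SVP moves the barrier, counted from the reactant at its lowest located minimum, by 0.8 kcal/mol, which counts as about the same, both in electronic energy in the gas phase.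

B: And at B3LYP-D3(BJ)/def2-TZVP?

A: Here the computed figure is a barrier above the reactant at its lowest located minimum, in electronic energy at B3LYP-D3(BJ)/def2-TZVP//B3LYP-D3(BJ)/def2-SVP in the gas phase that comes to 25.1 kcal/mol. With it comes a 10.4 kcal/mol reaction energy between the reactant and the product, each at its lowest located minimum, in electronic energy at B3LYP-D3(BJ)/def2-TZVP//B3LYP-D3(BJ)/def2-SVP in the gas phase. Set against B3LYP-D3(BJ)/def2-SVP, B3LYP-D3(BJ)/def2-TZVP//B3LYP-D3(BJ)/def2-SVP moves the barrier, counted from the reactant at its lowest located minimum, by 0.1 kcal/mol, which counts as about the same, both in electronic energy in the gas phase.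

B: Now the other functionals, on the same structures. What about ωB97X-D/def2-SVP?

A: This single point has a barrier above the reactant at its lowest located minimum, in electronic energy at ωB97X-D/def2-SVP//B3LYP-D3(BJ)/def2-SVP in the gas phase that comes to 31.1 kcal/mol. Its counterpart for the overall step is a 15.6 kcal/mol reaction energy between the reactant and the product, each at its lowest located minimum, in electronic energy at ωB97X-D/def2-SVP//B3LYP-D3(BJ)/def2-SVP in the gas phase. Set against B3LYP-D3(BJ)/def2-SVP, ωB97X-D/def2-SVP//B3LYP-D3(BJ)/def2-SVP raises the barrier, counted from the reactant at its lowest located minimum, by 6.1 kcal/mol, both in electronic energy in the gas phase.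

B: And ωB97X-D/def2-TZVP?

A: The calculation there arrives at a barrier above the reactant at its lowest located minimum, in electronic energy at ωB97X-D/def2-TZVP//B3LYP-D3(BJ)/def2-SVP in the gas phase that comes to 31.8 kcal/mol. Alongside stands a 15.3 kcal/mol reaction energy between the reactant and the product, each at its lowest located minimum, in electronic energy at ωB97X-D/def2-TZVP//B3LYP-D3(BJ)/def2-SVP in the gas phase. Set against B3LYP-D3(BJ)/def2-SVP, ωB97X-D/def2-TZVP//B3LYP-D3(BJ)/def2-SVP raises the barrier, counted from the reactant at its lowest located minimum, by 6.8 kcal/mol, both in electronic energy in the gas phase.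

B: That leaves ωB97M-V/def2-TZVP. What does it give for the opening of the ring?

A: For the breaking of S6-C9 we have a barrier above the reactant at its lowest located minimum, in electronic energy at ωB97M-V/def2-TZVP//B3LYP-D3(BJ)/def2-SVP in the gas phase that comes to 33.2 kcal/mol. For the open-chain product we have a 17.7 kcal/mol reaction energy between the reactant and the product, each at its lowest located minimum, in electronic energy at ωB97M-V/def2-TZVP//B3LYP-D3(BJ)/def2-SVP in the gas phase. Set against B3LYP-D3(BJ)/def2-SVP, ωB97M-V/def2-TZVP//B3LYP-D3(BJ)/def2-SVP raises the barrier, counted from the reactant at its lowest located minimum, by 8.2 kcal/mol, both in electronic energy in the gas phase.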